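I start with the drawing, `C1CC1[CH2:5]/[CH:9]=[CH:1]\[CH:6]=[CH2:7]`. C5 is a methylene carbon. On one side it carries a cyclopropyl ring, a ring of three carbons. On the other side it is bonded to C9. C9 and C1 share a cis double bond, C1 is joined to C6 by a single bond, and C6 and C7 share the terminal double bond. C7 is a methylene end with nothing else on it. H5 sits on C5.

Now the product, `C1CC1/[CH:5]=[CH:9]\[CH:1]=[CH:6]/[CH3:7]`. H5 has moved to C7, which has become a methyl group. I go through the bonds one at a time. H5-C5 breaks. H5-C7 forms. C5-C9 rises to a double bond. C9-C1 drops to a single bond. C1-C6 rises to a double bond. C6-C7 drops to a single bond. The cyclopropyl ring is untouched in the drawing, and in the product it stands directly on the diene. That is the whole step: one hydrogen travels from one end of a five-carbon chain to the other, and the two double bonds shift by one position.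

The saddle point and the minima on both sides were optimised at B3LYP-D3(BJ)/def2-SVP. The other levels are single points on those geometries. Two questions are open. How high is the barrier at the geometry's own level? What do the other two levels make of the same saddle point?

I fix the convention before any energy: what follows is electronic energy at B3LYP-D3(BJ)/def2-SVP in the gas phase wherever nothing else is named, with each barrier counted from the reactant at its lowest located minimum.

For the hydrogen shift, on the geometries optimised at B3LYP-D3(BJ)/def2-SVP, the saddle point's and those of the minima on both sides, the barrier in electronic energy above the reactant at its lowest located minimum in the gas phase comes to 36.2 kcal/mol at B3LYP-D3(BJ)/def2-SVP, 38.8 kcal/mol at M06-2X/6-311+G(d,p) and 35.2 kcal/mol at PBE0-D3(BJ)/def2-TZVP.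

Next question: what does each side of the step weigh against the other? At the geometry's own level I get a reaction energy of -4.0 kcal/mol in electronic energy between the separate, relaxed molecules of the two sides at B3LYP-D3(BJ)/def2-SVP in the gas phase. The next level yields a reaction energy of -2.9 kcal/mol in electronic energy between the separate, relaxed molecules of the two sides at M06-2X/6-311+G(d,p)//B3LYP-D3(BJ)/def2-SVP in the gas phase. The remaining level has a reaction energy of -3.9 kcal/mol in electronic energy between the separate, relaxed molecules of the two sides at PBE0-D3(BJ)/def2-TZVP//B3LYP-D3(BJ)/def2-SVP in the gas phase.

Back to the climb, and to its shift against the geometry's own level: going from B3LYP-D3(BJ)/def2-SVP to M06-2X/6-311+G(d,p)//B3LYP-D3(BJ)/def2-SVP, in electronic energy in the gas phase, raises the barrier, counted from the reactant at its lowest located minimum, by 2.6 kcal/mol.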